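The ring of atoms in which the bonds change has six members, all labelled in the reaction as drawn: `CO/[CH:9]=[CH:1]/[CH2:8][B:7](OC)OC.FC[CH:3]=[O:5]>>CO[C@H:9]([CH:1]=[CH2:8])[C@H:3](CF)[O:5][B:7](OC)OC`. Four of them, C9, C1, C8 and B7, belong to the boron compound, a chain in which a methoxy group stands on the alkene carbon C9, C1 is the other alkene carbon, the methylene carbon C8 is joined to C1, and B7 on C8 carries two methoxy groups of its own. The remaining two, C3 and O5, are the carbonyl carbon and oxygen of an aldehyde, and C3 bears a hydrogen and a fluoromethyl group. At the saddle point the six atoms lie roughly as in the boat form of cyclohexane. Two bonds form across the ring: C9-C3 joins the methoxy-bearing alkene carbon to the carbonyl carbon, and B7-O5 joins boron to the carbonyl oxygen. C8-B7 breaks in the same step. C1-C8 rises to a double bond, while C9-C1 drops to a single bond and O5-C3 drops to a single bond. In the product, C9 and C3 are adjacent stereocentres, a terminal vinyl group made of C1 and C8 stands on C9, and boron bears three oxygen atoms and no carbon.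

Of this reaction's class 37 reactions are computed by us and summarised on a card (the numbers of one class's reactions, counted together); each is, as drawn, an allylboration of an aldehyde; all of them pair 2-allyl-1,3,2-dioxaborolane with an aliphatic aldehyde, or a dimethyl allylic boronate with an aliphatic aldehyde or oxazole-2-carbaldehyde; for each the path counted is the one that passes through a boat-shaped saddle point. The setting: electronic energy, ωB97M-V/def2-TZVP//B3LYP-D3(BJ)/def2-SVP, the gas phase; a barrier is measured from the separated molecules. From 9.1 kcal/mol to 14.3 kcal/mol run the middle eight tenths of the card's barriers; the median of all is 11.7 kcal/mol. For a member left out, the estimate by the others' median lies 1.8 kcal/mol from its calculated barrier on the mean; it comes within two kcal/mol for 62% of the members. Estimated from the other members alone, this reaction's barrier is 11.7 kcal/mol. This reaction's barrier from the calculation itself is 14.1 kcal/mol. This barrier lies inside the span in which eight of ten of the card's barriers lie. At 2.4 kcal/mol too low, the estimate's miss is larger than the card's mean error of 1.8 kcal/mol. At the saddle point, C9-C3: between 2.22 Å and 2.38 Å in eight of ten of the card's reactions, 2.28 Å by the card's estimate, 2.22 Å in the calculation; B7-O5: between 1.52 Å and 1.62 Å in eight of ten of the card's reactions, 1.57 Å by the card's estimate, 1.55 Å in the calculation; C8-B7: between 1.72 Å and 1.81 Å in eight of ten of the card's reactions, 1.77 Å by the card's estimate, 1.79 Å in the calculation.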